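Start with `[OH:1][C:2]1([OH:8])[CH:5]=[CH:6][NH:7][CH2:4]1`, a five-membered ring. C2 carries two hydroxyl groups, O1 and O8, and sits between the methylene carbon C4 and the alkene carbon C5. C5 is double-bonded to C6, C6 is bonded to the ring nitrogen N7, which bears a hydrogen, and N7 is joined to C4, which closes the ring.

The products are three small molecules: `[H]/[O+:1]=[C-:2]\[OH:8]`, which keeps C2 with both of its oxygens, `[CH2:4]=[NH:7]` from C4 and N7, and `[CH:6]#[CH:5]` from C5 and C6. To get there, three ring bonds are cut. C2-C4 breaks, C2-C5 breaks, and N7-C6 breaks. The two ring bonds that survive change as drawn: C4-N7 rises to a double bond, and the double bond between C5 and C6 becomes the triple bond of the alkyne. C2 is left with its two oxygens only, and C2-O1 rises to a double bond as drawn.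

That leaves several questions. Does the ring come apart in a single event, or are there stops on the way? Where along the path does the transition state lie? How do the two bonds at C2 compare there? And how high is the climb?

Two conventions are needed for the numbers. On bonding, by bond order is meant the Wiberg bond order in the IAO basis, by charge the IAO charge. On energies, unless something else is named, an energy here is an electronic energy at B3LYP-D3(BJ)/def2-SVP in the gas phase, and a barrier is counted from the minimum at the reactant end of the path.

As for the overall course, the path runs in one stage. All five ring atoms take part, and the reacting atoms form a ring of five atoms at the transition state.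

Now walk the path from the reactant end, watching the three ring bonds that are to be cut. The calculation finds that 2% into the stretch of the path in which the bonds change, the electronic energy at B3LYP-D3(BJ)/def2-SVP in the gas phase stands at 22.3 kcal/mol above the minimum at the reactant end of the path; C2-C4 is 1.69 Å long (bond order 0.91), N7-C6 is 1.52 Å long (1.04), C2-C5 is 1.57 Å long (0.96).

The next thing to ask is where each of these three bonds reaches its midpoint. For the bond to nitrogen, N7-C6 is half changed at 42% of the stretch of the path in which the bonds change. For the two bonds at the diol carbon, C2-C4 is half changed at 51% of that stretch, and C2-C5 is half changed at 53% of that stretch.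

Where is the top of the hill? In the computed path, the transition state lies at 67% of that stretch, and judged by how far the bond changes have come, the transition state is late. For the pair of bonds at C2, at the transition state, C2-C5 and C2-C4 are about equally far along.

How much does it cost to reach that point? The path itself shows a 126.2 kcal/mol barrier in electronic energy above the minimum at the reactant end of the path at B3LYP-D3(BJ)/def2-SVP in the gas phase. A single-point energy on the same geometries yields a 129.3 kcal/mol barrier in electronic energy above the minimum at the reactant end of the path at ωB97M-V/def2-TZVP//B3LYP-D3(BJ)/def2-SVP in the gas phase.

Finally, look just past the top, at the gaps between the three fragments and at what remains of the bonds between them: 75% into the stretch of the path in which the bonds change, the electronic energy at B3LYP-D3(BJ)/def2-SVP in the gas phase stands at 125.2 kcal/mol above the minimum at the reactant end of the path; C2-C4 is 2.33 Å long (bond order 0.20), N7-C6 is 2.50 Å long (0.11), C2-C5 is 2.31 Å long (0.18).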